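In `C/[CH:1]=[CH:4]/[CH:9]=[CH:3]/Cl.CC(=O)OC[CH:6]=[O:8]>>CC(=O)OC[C@@H:6]1[C@@H:1](C)[CH:4]=[CH:9][C@@H:3](Cl)[O:8]1`, a methyl group sits on C1 and a chlorine on C3 of the diene `C/[CH:1]=[CH:4]/[CH:9]=[CH:3]/Cl`, while an acetoxymethyl group sits on C6 of the aldehyde `CC(=O)OC[CH:6]=[O:8]`. C4 and C9 are the inner carbons of the diene, and C6 and O8 make up the carbonyl group. The bonds C1-C6 and C3-O8 form, C4-C9 rises to a double bond, and C1-C4, C9-C3 and C6-O8 drop to single bonds. A six-membered ring closes, with the chlorine on C3 next to the ring oxygen O8.

As drawn, from left to right, this step is a hetero-Diels-Alder reaction of a diene with a heterodienophile.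

The forecaster thought a plain aldehyde without a Lewis acid to be a modest dienophile, and it reasoned that this should set the height of the barrier. The forecaster reasoned that three pi bonds would be traded for two sigma bonds and a new carbon-carbon pi bond. It expected the strength of the carbonyl pi bond to make this oxa variant less exothermic than the all-carbon case. It also expected ring formation and lone-pair donation between chlorine and oxygen on C3 to keep the step downhill.

For all that comes next, unless the sentence names something else, read every energy as electronic energy at ωB97M-V/def2-TZVP on geometries from B3LYP-D3(BJ)/def2-SVP in the gas phase and every barrier as measured from the separated molecules. This step's numbers are for its exo transition state. The calculation gives a barrier that comes to 24.1 kcal/mol in electronic energy above the separated molecules at ωB97M-V/def2-TZVP//B3LYP-D3(BJ)/def2-SVP in the gas phase. As for the height of this saddle point, the blind forecast of 28.0 kcal/mol for the barrier in electronic energy above the separated molecules at ωB97M-V/def2-TZVP//B3LYP-D3(BJ)/def2-SVP in the gas phase came out 3.9 kcal/mol too high.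

Zero-point energy enters next, with a barrier that comes to 26.8 kcal/mol in electronic energy with zero-point energy above the separated molecules at ωB97M-V/def2-TZVP//B3LYP-D3(BJ)/def2-SVP in the gas phase. Enthalpy brings a barrier that comes to 25.6 kcal/mol in enthalpy above the separated molecules at ωB97M-V/def2-TZVP//B3LYP-D3(BJ)/def2-SVP in the gas phase. Free energy brings a barrier that comes to 41.5 kcal/mol in free energy (harmonic, 1 atm) above the separated molecules at ωB97M-V/def2-TZVP//B3LYP-D3(BJ)/def2-SVP in the gas phase.

The treatment of low modes after Grimme gives each vibration an entropy between that of a harmonic oscillator and that of a free rotor, closer to the rotor the softer the vibration, while zero-point energy and enthalpy stay harmonic. This treatment yields a barrier that comes to 41.7 kcal/mol in free energy (low modes after Grimme, 1 atm) above the separated molecules at ωB97M-V/def2-TZVP//B3LYP-D3(BJ)/def2-SVP in the gas phase. The standard state is the remaining choice, and the harmonic treatment then has a barrier that comes to 39.6 kcal/mol in free energy (harmonic, 1 M) above the separated molecules at ωB97M-V/def2-TZVP//B3LYP-D3(BJ)/def2-SVP in the gas phase. The low-mode treatment has a barrier that comes to 39.8 kcal/mol in free energy (low modes after Grimme, 1 M) above the separated molecules at ωB97M-V/def2-TZVP//B3LYP-D3(BJ)/def2-SVP in the gas phase.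

The count can also start from the complex that the two molecules form. From that zero the calculation shows a barrier that comes to 26.6 kcal/mol in electronic energy above the complex of the two partners at ωB97M-V/def2-TZVP//B3LYP-D3(BJ)/def2-SVP in the gas phase. In free energy the same zero carries a barrier that comes to 32.0 kcal/mol in free energy (harmonic, 1 atm) above the complex of the two partners at ωB97M-V/def2-TZVP//B3LYP-D3(BJ)/def2-SVP in the gas phase. Counted from the complex of the two partners the barrier in electronic energy at B3LYP-D3(BJ)/def2-SVP in the gas phase is 5.8 kcal/mol higher than counted from the separated molecules. The depth of the complex is no sharp number here: in a double-zeta basis close partners borrow each other's basis functions, and that lowers both the complex and the transition state by a few kcal/mol against the separated molecules.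

The step ends with a -25.2 kcal/mol reaction energy in electronic energy between the minima at the two ends of the path at ωB97M-V/def2-TZVP//B3LYP-D3(BJ)/def2-SVP in the gas phase. The smaller basis has a -22.7 kcal/mol reaction energy in electronic energy between the minima at the two ends of the path at B3LYP-D3(BJ)/def2-SVP in the gas phase. The relaxed molecules show a -32.0 kcal/mol reaction energy in electronic energy between the separate, relaxed molecules of the two sides at ωB97M-V/def2-TZVP//B3LYP-D3(BJ)/def2-SVP in the gas phase. The blind forecast of -19.0 kcal/mol for the reaction energy in electronic energy between the separate, relaxed molecules of the two sides at ωB97M-V/def2-TZVP//B3LYP-D3(BJ)/def2-SVP in the gas phase came out 13.0 kcal/mol too high.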